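In `C[Si](C)(C)[CH:3]=[C:9]=O.CC(C)=[C:7]=[O:2]>>CC(C)=[C:7]1[C@H:3]([Si](C)(C)C)[C:9](=O)[O:2]1`, a trimethylsilyl group sits on C3, and C7 is double-bonded to a carbon that carries two methyl groups.

The step drawn here, read from left to right, is a [2+2] cycloaddition of two ketenes to a 4-alkylidene beta-lactone (the diketene type).

What is each molecule? The silicon-bearing ketene, `C[Si](C)(C)[CH:3]=[C:9]=O`, is a chain of C3, C9 and a terminal oxygen. C3 carries the trimethylsilyl group and one hydrogen, C3-C9 is drawn as a double bond, and C9 has a double bond to its oxygen. The dimethyl ketene, `CC(C)=[C:7]=[O:2]`, is a chain of the carbon with the two methyl groups, C7 and O2. C7 is its central carbon, and C7-O2 is drawn as a double bond.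

Which atoms of the two ketenes join? C3 of the silicon-bearing ketene joins C7 of the dimethyl ketene, and C3-C7 forms. C9 of the silicon-bearing ketene joins O2 of the dimethyl ketene, and C9-O2 forms.

Which drawn bonds change their order? C3-C9 drops to a single bond, and C7-O2 drops to a single bond. The double bond from C7 to the carbon with the two methyl groups stands on both sides of the arrow, and so does the double bond from C9 to its oxygen.

What is new in the product, `CC(C)=[C:7]1[C@H:3]([Si](C)(C)C)[C:9](=O)[O:2]1`? It has a ring of four atoms: C3, C7, O2 and C9. C3 now bears the trimethylsilyl group and its hydrogen, with a defined configuration as drawn. C7 bears the double bond outside the ring, and C9 is a carbonyl carbon bound to the ring oxygen O2.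

Counted from the separated molecules; in this class two molecules meet at the saddle point; all at B3LYP-D3(BJ)/def2-SVP in the gas phase, the geometries and harmonic frequencies too.

Zero-point energy is what a molecule's vibrations keep at absolute zero; a barrier takes in its change from starting point to saddle point.

This reaction's barrier: 17.2 kcal/mol in electronic energy, 18.2 kcal/mol with zero-point energy; the correction is +1.0 kcal/mol.

Four in five of 272 counted reactions of the class show a correction from +0.8 kcal/mol to +1.9 kcal/mol, median +1.3 kcal/mol.

A margin of 0.6 kcal/mol around the electronic barrier plus 1.3 kcal/mol took in at least four in five of these reactions: keep it for a further reaction.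

17.2 kcal/mol plus 1.3 kcal/mol makes 18.5 kcal/mol; computed: 18.2 kcal/mol; the gap, 0.3 kcal/mol, lies inside the margin.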